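Which of the changing bonds in this step moves first, and what does the climb cost?

The reaction as drawn is `C[N:8]=[C:2]=Nc1ccco1.[O:1]=[CH:5][OH:7]>>C[NH:8]/[C:2](=N/c1ccco1)[O:1][CH:5]=[O:7]`.

As drawn, from left to right, this step is an addition of a carboxylic acid to a carbodiimide over a ring of six, giving the O-acylisourea.

Partner A is `C[N:8]=[C:2]=Nc1ccco1`, which bears C2 and N8, and partner B is `[O:1]=[CH:5][OH:7]`, which bears O1, C5, H7 and O7.

What has to change? Partner A has C2 between two nitrogens, with a double bond to each. N8 carries a methyl group, and the other nitrogen carries a furan ring. Partner B holds H7 on O7, and O1 is the doubly bonded oxygen on C5. Two bonds form, N8-H7 and C2-O1, and one breaks, O7-H7. In the drawn product N8-C2 drops to a single bond, O1-C5 drops to a single bond, and C5-O7 rises to a double bond. Both new bonds end on the same unit of partner A, one at its nitrogen and the other at its carbon. Does the transfer of H7 run in step with the closing of C2-O1?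

How long are these three bonds at the saddle point? The optimised structure has lengths of 1.21 Å for N8-H7 and 2.06 Å for C2-O1 and 1.29 Å for O7-H7 at the transition state. The path starts from an O7-H7 distance of 1.00 Å at the reactant end of the path. It closes on an N8-H7 distance of 1.02 Å at the product end of the path and a C2-O1 distance of 1.40 Å.

Which atoms carry the motion across the saddle point? The structure has a single imaginary frequency of 854i cm-1. Of the stretching of the three forming and breaking bonds in the imaginary mode, O7-H7 makes up 55%, and of the stretching of the three forming and breaking bonds in the imaginary mode, C2-O1 makes up 3%.

The bond orders are of Wiberg's kind, in the IAO basis and the charges are IAO charges, at B3LYP-D3(BJ)/def2-SVP. How far has each bond come by this point? N8-H7 stands at 54% of its change in bond order at the transition state, and O7-H7 stands at 54% of its change in bond order. For the carbon-oxygen bond, C2-O1 stands at 27% of its change in bond order. As for the sequence, along the path O7-H7 changes before C2-O1, and along the path O7-H7 and N8-H7 change together.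

Where between reactant and product does this structure lie? The transition state is central, and on average the three forming and breaking bonds stand at 45% of their change in bond order at the transition state. Does anything stop along the way? The path has a single stage.

Now the energies. The level is M06-2X/def2-TZVP//B3LYP-D3(BJ)/def2-SVP in the gas phase, the energies are given in free energy (low modes after Grimme, 1 atm) and a barrier is counted from the separated molecules, unless something else is named.

What does it cost to bend each partner into shape? In the calculation, the electronic distortion energy of partner B at B3LYP-D3(BJ)/def2-SVP in the gas phase, 32.1 kcal/mol, is larger than that of partner A, 15.1 kcal/mol. Once bent, the two partners meet with an electronic interaction energy of -43.2 kcal/mol between the two distorted partners at the transition state at B3LYP-D3(BJ)/def2-SVP in the gas phase.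

How high is the barrier? The calculation gives a barrier that comes to 22.9 kcal/mol above the separated molecules, in free energy (low modes after Grimme, 1 atm) at M06-2X/def2-TZVP//B3LYP-D3(BJ)/def2-SVP in the gas phase.

Where does the step end? The O-acylisourea lies at a reaction energy that comes to -2.3 kcal/mol between the separate, relaxed molecules of the two sides, in free energy (low modes after Grimme, 1 atm) at M06-2X/def2-TZVP//B3LYP-D3(BJ)/def2-SVP in the gas phase.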